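`CC(=O)OC[C@@H](C)[c:7]1[n:3][s:2][c:4](=O)[o:6]1`

What barrier and what reaction energy does this step have at each of four levels of theory? The ring of the reactant has five members: C7, N3, S2, C4 and O6. C4 stands between S2 and O6 and carries a carbonyl oxygen outside the ring. C7 stands between N3 and O6 and carries the side chain. The side chain begins at a stereocentre that bears a methyl group and a methylene, and this methylene carries the oxygen of an acetate ester. The reaction as drawn is `CC(=O)OC[C@@H](C)[c:7]1[n:3][s:2][c:4](=O)[o:6]1>>CC(=O)OC[C@@H](C)[C:7]#[N+:3][S-:2].O=[C:4]=[O:6]`. The step drawn here, read from left to right, is a loss of carbon dioxide from a 1,3,4-oxathiazol-2-one to a nitrile sulfide.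

Reading the two sides against each other, two bonds of the ring break: C7-O6 and S2-C4. C4 leaves with O6 and the carbonyl oxygen as a linear molecule, and C4-O6 rises to a double bond. On the right, C7-N3 is drawn as a triple bond, N3 has a positive formal charge and S2 a negative one. N3 stays joined to S2, and the side chain with its ester group is drawn unchanged.

The saddle point of this step and the minima on both sides were optimised at B3LYP-D3(BJ)/def2-SVP, and each other level named below is a single point on those structures. How high is the saddle point at the level of the optimisation, and how far apart do the two sides lie? What does each further level give for these two quantities?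

For all that comes, barriers are counted from the reactant at its lowest located minimum; unless something else is named they are given in electronic energy, in the gas phase, at B3LYP-D3(BJ)/def2-SVP. The calculation places the step at a barrier in electronic energy above the reactant at its lowest located minimum at B3LYP-D3(BJ)/def2-SVP in the gas phase that comes to 35.2 kcal/mol. Its two sides are separated by a reaction energy in electronic energy between the separate, relaxed molecules of the two sides at B3LYP-D3(BJ)/def2-SVP in the gas phase that comes to 17.5 kcal/mol.

What does a change of basis set alone bring? On those geometries the new basis set yields a barrier in electronic energy above the reactant at its lowest located minimum at B3LYP-D3(BJ)/6-31G(d)//B3LYP-D3(BJ)/def2-SVP in the gas phase that comes to 35.6 kcal/mol. For the two sides it yields a reaction energy in electronic energy between the separate, relaxed molecules of the two sides at B3LYP-D3(BJ)/6-31G(d)//B3LYP-D3(BJ)/def2-SVP in the gas phase that comes to 18.2 kcal/mol. Set against B3LYP-D3(BJ)/def2-SVP, B3LYP-D3(BJ)/6-31G(d)//B3LYP-D3(BJ)/def2-SVP moves the barrier, counted from the reactant at its lowest located minimum, by 0.4 kcal/mol, which counts as about the same, both in electronic energy in the gas phase.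

What happens with a change of functional on that basis set? On the same geometries the next level gives a barrier in electronic energy above the reactant at its lowest located minimum at M06-2X/6-31G(d)//B3LYP-D3(BJ)/def2-SVP in the gas phase that comes to 42.6 kcal/mol. Its figure for the two sides is a reaction energy in electronic energy between the separate, relaxed molecules of the two sides at M06-2X/6-31G(d)//B3LYP-D3(BJ)/def2-SVP in the gas phase that comes to 23.1 kcal/mol. Set against B3LYP-D3(BJ)/def2-SVP, M06-2X/6-31G(d)//B3LYP-D3(BJ)/def2-SVP raises the barrier, counted from the reactant at its lowest located minimum, by 7.3 kcal/mol, both in electronic energy in the gas phase.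

One further functional remains, this time on the basis set of the optimisation. The computed step now stands at a barrier in electronic energy above the reactant at its lowest located minimum at ωB97X-D/def2-SVP//B3LYP-D3(BJ)/def2-SVP in the gas phase that comes to 41.5 kcal/mol. For the two sides there is a reaction energy in electronic energy between the separate, relaxed molecules of the two sides at ωB97X-D/def2-SVP//B3LYP-D3(BJ)/def2-SVP in the gas phase that comes to 21.0 kcal/mol. Set against B3LYP-D3(BJ)/def2-SVP, ωB97X-D/def2-SVP//B3LYP-D3(BJ)/def2-SVP raises the barrier, counted from the reactant at its lowest located minimum, by 6.3 kcal/mol, both in electronic energy in the gas phase.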